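`CC[N:8]=[N+:6]=[N-:1].c1coc(C[C:3]#[CH:5])n1>>CC[n:8]1[n:6][n:1][cH:5][c:3]1Cc1ncco1`

`CC[N:8]=[N+:6]=[N-:1].COC(=O)CC[C:3]#[CH:5]>>CC[n:8]1[n:6][n:1][cH:5][c:3]1CCC(=O)OC`

As drawn, from left to right, either reaction is a 1,3-dipolar cycloaddition of an azide to an alkyne.

The single change between the two structures lies in the side chain of the alkyne: the methylene carbon bonded to C3 carries an oxazol-2-yl ring in the oxazol-2-yl member and a (methoxycarbonyl)methyl group in the (methoxycarbonyl)methyl member. The oxazole is a five-membered ring with one oxygen and one nitrogen, attached through the carbon that lies between these two; the (methoxycarbonyl)methyl group is a methylene carbon bearing a methyl ester. The changed group sits on neither reacting carbon but on an atom next to one: the methylene carbon stands between it and C3. The other partner in both members is ethyl azide, with the ethyl group on N8 and the chain running N8, N6, N1. Each alkyne is terminal, with the hydrogen on C5 and the side chain on C3. Two new bonds form, N8-C3 and N1-C5, and no bond is drawn as breaking: N8-N6, N6-N1 and C3-C5 remain as bonds of the new ring. Each product is a triazole, a five-membered ring of N8, N6, N1, C5 and C3, with the ethyl group still on N8, the hydrogen on C5 and the side chain on C3.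

Both members' barriers are counted from the separated molecules; all barriers here are electronic energies in the gas phase; the geometries come from B3LYP-D3(BJ)/def2-SVP for both levels; a gap is called only where it is larger than 1.0 kcal/mol.

The oxazol-2-yl member's barrier stands at 10.2 kcal/mol and the (methoxycarbonyl)methyl member's at 12.6 kcal/mol at B3LYP-D3(BJ)/def2-SVP: the oxazol-2-yl member has the lower one, by 2.4 kcal/mol.

At ωB97M-V/def2-TZVP, the oxazol-2-yl member has a barrier of 17.0 kcal/mol and the (methoxycarbonyl)methyl member one of 19.2 kcal/mol; the gap is 2.2 kcal/mol, and the lower barrier is the oxazol-2-yl member's.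

The change from B3LYP-D3(BJ)/def2-SVP to ωB97M-V/def2-TZVP moves the oxazol-2-yl member's barrier by +6.8 kcal/mol and the (methoxycarbonyl)methyl member's by +6.6 kcal/mol; with its sign, as the (methoxycarbonyl)methyl member's barrier less the oxazol-2-yl member's, the gap reads +2.4 kcal/mol and then +2.2 kcal/mol: a move of 0.2 kcal/mol.

Among 420 counted pairs that 327 reactions of the class form, 6.0 kcal/mol is the median size of a barrier's move and 0.4 kcal/mol that of a gap's; eight of ten gaps move by 0.7 kcal/mol or less; 226 of the pairs have a gap that is called at B3LYP-D3(BJ)/def2-SVP: at ωB97M-V/def2-TZVP the order is kept in 192 of these, turned round in 1 and too close to call in 33; the count holds this pair too.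

Should a further pair of this class come up, the gap at B3LYP-D3(BJ)/def2-SVP carries over to ωB97M-V/def2-TZVP as it is, within 0.7 kcal/mol in eight cases of ten; against a gap's 0.4 kcal/mol, a barrier's own median move is 6.0 kcal/mol: twice as much or more; these numbers leave aside how near either level comes to the truth.

This pair's own move of the gap, 0.2 kcal/mol, lies within the 0.7 kcal/mol of eight in ten; the oxazol-2-yl member has the lower barrier at B3LYP-D3(BJ)/def2-SVP and at ωB97M-V/def2-TZVP alike: the order holds.

How often such an estimate holds was counted on some computed cases of the class; for further cases it may hold less often.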